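The forecaster could see the drawn structures, the list of bonds that change, and the level and medium of the calculation; it saw no computed energy, no computed length and no bond order. The reactant `[H]/N=C(/C)[CH:8]([CH3:5])[CH:2](O)/[CH:3]=[N:4]/[H]` carries a methyl group, C5 with H5, on C8. C8 is joined to C2, which bears a hydroxyl group, and C2 is joined to C3 of an imine whose nitrogen is N4. The step yields two molecules, `[H]/N=C(/C)[CH:8]=[CH2:5]` and `O/[CH:2]=[CH:3]/[NH2:4]`. N4-H5 forms, while C5-H5 breaks and C8-C2 breaks. In the drawn structures C8-C5 rises to a double bond, C2-C3 rises to a double bond, and N4-C3 drops to a single bond. The reacting atoms C5, C8, C2, C3, N4 and H5 close a ring of six atoms at the transition state.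

The forecaster reasoned that a carbon-hydrogen bond and a carbon-carbon single bond would both have to be partly broken before the new double bonds could repay the cost. It expected three features to ease the climb. The forecaster thought that an imine nitrogen should take up hydrogen more readily than a carbon end would. It expected the new double bond at C8 to be conjugated with the imine group that remains. The forecaster argued that the hydroxyl group on C2 would donate into the new double bond beside it. For the geometry, the forecaster pictured the hydrogen roughly midway between C5 and N4, and it expected the distance to nitrogen to be the shorter of the two. The forecaster judged that the bond changes would run fairly evenly, and it guessed a central transition state.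

The calculation starts with the geometry of the saddle point, which is characterised by a single imaginary frequency of 1398i cm-1. The optimised structure has N4-H5 measuring 1.28 Å at the transition state, against N4-H5 measuring 1.02 Å at the product end of the path. For this new bond to nitrogen, the blind forecast of 1.32 Å for N4-H5 at the transition state came out 0.04 Å too long, which counts as a hit. The bond that gives up the hydrogen begins with C5-H5 measuring 1.10 Å at the reactant end of the path, and the saddle point shows C5-H5 measuring 1.36 Å at the transition state. The forecast of 1.38 Å for C5-H5 came out 0.02 Å too long, which counts as a hit. The carbon-carbon bond of the ring goes from C8-C2 measuring 1.56 Å at the reactant end of the path to C8-C2 measuring 2.25 Å at the transition state.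

How far have the bonds come at this point? A convention is needed here: by bond order is meant the Wiberg bond order in the IAO basis, by charge the IAO charge, at B3LYP-D3(BJ)/def2-SVP. In the computed bond orders, N4-H5 has made 50% of its change in bond order at the transition state, and C5-H5 has made 54% of its change in bond order. For the third bond, C8-C2 has made 61% of its change in bond order. On average the three forming and breaking bonds stand at 55% of their change in bond order, and the evenness of the six changes is expressed by a synchronicity of 0.94 at the transition state. On the position of the saddle point along the path, the blind forecast that the transition state would be central holds: the transition state is central.

What remains is the height of the climb. The convention for energies is this: unless something else is named, an energy here is an electronic energy at ωB97M-V/def2-TZVP on geometries from B3LYP-D3(BJ)/def2-SVP in the gas phase, and a barrier is counted from the minimum at the reactant end of the path. The products lie at a reaction energy in electronic energy between the minima at the two ends of the path at ωB97M-V/def2-TZVP//B3LYP-D3(BJ)/def2-SVP in the gas phase that comes to 18.7 kcal/mol. The level of the geometry itself yields a barrier of 43.1 kcal/mol in electronic energy above the minimum at the reactant end of the path at B3LYP-D3(BJ)/def2-SVP in the gas phase. A second functional returns a barrier of 50.5 kcal/mol in electronic energy above the minimum at the reactant end of the path at M06-2X/def2-TZVP//B3LYP-D3(BJ)/def2-SVP in the gas phase. The reference level of this text arrives at a barrier of 53.1 kcal/mol in electronic energy above the minimum at the reactant end of the path at ωB97M-V/def2-TZVP//B3LYP-D3(BJ)/def2-SVP in the gas phase. As to that quantity, the blind forecast of 42.0 kcal/mol for the barrier in electronic energy above the minimum at the reactant end of the path at ωB97M-V/def2-TZVP//B3LYP-D3(BJ)/def2-SVP in the gas phase came out 11.1 kcal/mol too low.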